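On seeing `OC[C:7]([O:2][CH2:5][CH:1]=[CH2:8])=[CH2:6]` beside `OC[C:7](=[O:2])[CH2:6][CH2:8][CH:1]=[CH2:5]`, the forecaster thought of a pericyclic shift running through a ring of six reacting atoms. As drawn, O2-C5 breaks and C6-C8 forms, while C7-O2 rises to a double bond and C6-C7 drops to a single bond; on the allyl side C5-C1 rises to a double bond and C1-C8 drops to a single bond. The hydroxymethyl group sits on C7, the carbon that becomes the carbonyl carbon of the ketone.

The forecaster reasoned that this group stands outside the region where bonds form and break, and it reasoned that the group should shift the barrier only slightly. The boat shape was given. The forecaster argued that a boat should suffer from eclipsing along the forming ring and from poor overlap between the two pi systems, so the barrier was expected to lie above that of a chair path. For the geometry the forecaster pictured a slightly dissociative saddle point. The oxygen-carbon bond should be stretched beyond its normal length, while the new carbon-carbon contact should still be long. In a boat the forming bond was expected to be somewhat longer still. The forecaster judged that the reorganisation of the bonds would stand about midway, and it concluded that the transition state should be central.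

The geometry comes ahead of any energy. The ether bond starts from an O2-C5 distance of 1.42 Å at the reactant end of the path, and the optimised saddle point has an O2-C5 distance of 1.96 Å at the transition state. On this breaking bond, the forecast of 1.92 Å for O2-C5 was 0.04 Å too short, which counts as a hit. The carbon-carbon contact shows a C6-C8 distance of 2.47 Å, against a C6-C8 distance of 1.53 Å at the product end of the path. The blind forecast of 2.30 Å for C6-C8 at the transition state was 0.17 Å too short.

How far each bond has come is a question for the electronic structure; the charges are IAO charges and the bond orders are of Wiberg's kind, in the IAO basis, at B3LYP-D3(BJ)/def2-SVP. In the calculation, O2-C5 has made 57% of its change in bond order at the transition state, whereas C6-C8 has made 26% of its change in bond order. The four bonds of the ring that only change their order can be read at the same point: the enol ether side has C7-O2 with a bond order of 1.35 and C6-C7 with a bond order of 1.53. The allyl side has C5-C1 with a bond order of 1.39 and C1-C8 with a bond order of 1.57. For the forming and breaking pair, on average the two forming and breaking bonds stand at 42% of their change in bond order. Regarding the place of the saddle point along the path, the blind forecast that the transition state would be central holds: the transition state is central.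

The energies remain, and a convention is needed: energies are given in electronic energy at ωB97X-D/def2-TZVP//B3LYP-D3(BJ)/def2-SVP in the gas phase, unless something else is named, and a barrier is counted from the minimum at the reactant end of the path. The rearrangement to the ketone has a reaction energy in electronic energy between the minima at the two ends of the path at ωB97X-D/def2-TZVP//B3LYP-D3(BJ)/def2-SVP in the gas phase that comes to -24.0 kcal/mol. The climb to the boat saddle point is a barrier in electronic energy above the minimum at the reactant end of the path at ωB97X-D/def2-TZVP//B3LYP-D3(BJ)/def2-SVP in the gas phase that comes to 33.7 kcal/mol. Against that value, the blind forecast of 33.0 kcal/mol for the barrier in electronic energy above the minimum at the reactant end of the path at ωB97X-D/def2-TZVP//B3LYP-D3(BJ)/def2-SVP in the gas phase was 0.7 kcal/mol too low, which counts as a hit.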